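What has to happen to the bonds in `CC(=O)OC[C:3](=[CH2:5])[N-:9][N+:8]#[C:7]C>>CC(=O)OC[C:3]1=[N:9][N:8]=[C:7](C)[CH2:5]1`, and how high is the barrier?

The one bond to be made is C7-C5, and nothing has to be broken outright: C3-C5 drops to a single bond, C7-N8 drops from a triple to a double bond, and N9-C3 rises to a double bond.

As drawn, from left to right, this step is a 1,5-electrocyclisation of an N-vinyl nitrile imine.

Look at the reactant atom by atom. C3 is the inner carbon of a terminal alkene: it is doubly bonded to the methylene carbon C5, and it also carries an acetoxymethyl group and N9. N9 bears the formal negative charge and has two bonds in the drawing, one to C3 and one to N8. N8 bears the formal positive charge and is triply bonded to C7, and C7 carries a methyl group. Read along the chain, the atoms run C5, C3, N9, N8, C7, with the methylene carbon at one end and the methyl-bearing carbon at the other. C7-C5 is the new bond between these two chain ends, so a ring closes. The link between N9 and N8 is drawn single on both sides of the arrow.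

The product is a neutral five-membered ring with two carbon-nitrogen double bonds. C5 is now a ring methylene between C3 and C7, C3 keeps the acetoxymethyl group, and C7 keeps the methyl group.

Barriers from the reactant at its lowest located minimum, in electronic energy, in the gas phase, on geometries optimised at B3LYP-D3(BJ)/def2-SVP.

This step's barrier reads 18.6 kcal/mol at M06-2X/def2-TZVP and 14.7 kcal/mol at ωB97M-V/def2-TZVP, a move by -3.9 kcal/mol.

Its class, 99 steps computed alike, has a median of -4.1 kcal/mol for that change, with eight of ten from -5.1 kcal/mol to -3.7 kcal/mol: this step lies inside that span.

A next step of this class computed alike: its barrier at M06-2X/def2-TZVP plus the class's median, give or take 1.0 kcal/mol, is what to expect at ωB97M-V/def2-TZVP: it held in eight of ten or more of these steps.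

This step's own sum, 14.5 kcal/mol, misses its barrier at ωB97M-V/def2-TZVP by 0.2 kcal/mol: within the allowance; without the median added the miss is 3.9 kcal/mol; this step is one of the 99 steps counted.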